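How high is the barrier for `C[C@@:1]1(c2ccccc2)[CH:6]=[CH:4][CH2:3][S:2]1(=O)=O>>C/[C:1](c1ccccc1)=[CH:6]/[CH:4]=[CH2:3].O=[S:2]=O`, and how far does that number differ from level to level?

Start with the bonds. C1-S2 breaks and C3-S2 breaks, so S2 leaves the carbon frame and takes its two oxygens along. No new sigma bond forms between the carbons; the change there lies in the bond orders. C1-C6 rises to a double bond, C4-C3 rises to a double bond, and C6-C4 drops to a single bond. The ring as drawn has five atoms: C1, C6, C4, C3 and S2. C1 carries a methyl group and a phenyl group, and both stay on C1 in the diene. As drawn, from left to right, this step is a cheletropic loss of sulfur dioxide from a 3-sulfolene to a diene.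

The saddle point and the minima on both sides were optimised at B3LYP-D3(BJ)/def2-SVP in gas phase. Every other level here is a single point on those geometries. To speak of heights we need a convention: unless something else is named, an energy here is an electronic energy at B3LYP-D3(BJ)/def2-SVP in the gas phase, and a barrier is counted from the reactant at its lowest located minimum.

Two questions are open. What does going to each of the other levels do to the barrier, and how high is the barrier at each level? Take the shifts first, one level after the other. Set against B3LYP-D3(BJ)/def2-SVP, B3LYP/6-31G(d)//B3LYP-D3(BJ)/def2-SVP raises the barrier, counted from the reactant at its lowest located minimum, by 1.5 kcal/mol, both in electronic energy in the gas phase. The next level has another functional and another basis set. Set against B3LYP-D3(BJ)/def2-SVP, M06-2X/6-311+G(d,p)//B3LYP-D3(BJ)/def2-SVP raises the barrier, counted from the reactant at its lowest located minimum, by 8.6 kcal/mol, both in electronic energy in the gas phase.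

With the shifts in hand, here are the barriers themselves, beginning at the level of the geometry. With the saddle point and the minima on both sides kept as optimised at B3LYP-D3(BJ)/def2-SVP, the barrier in electronic energy above the reactant at its lowest located minimum in the gas phase comes to 17.7 kcal/mol at B3LYP-D3(BJ)/def2-SVP, 19.3 kcal/mol at B3LYP/6-31G(d) and 26.4 kcal/mol at M06-2X/6-311+G(d,p).

Now the two sides of the reaction, the diene with sulfur dioxide set against the ring. The level of the geometry has a reaction energy in electronic energy between the separate, relaxed molecules of the two sides at B3LYP-D3(BJ)/def2-SVP in the gas phase that comes to 6.8 kcal/mol. Next in line stands a reaction energy in electronic energy between the separate, relaxed molecules of the two sides at B3LYP/6-31G(d)//B3LYP-D3(BJ)/def2-SVP in the gas phase that comes to -1.8 kcal/mol. The third level has a reaction energy in electronic energy between the separate, relaxed molecules of the two sides at M06-2X/6-311+G(d,p)//B3LYP-D3(BJ)/def2-SVP in the gas phase that comes to 11.7 kcal/mol.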